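I start with what the forecaster could see. It had the two structures, the list of bonds that change, the level and the medium. It had no energy, no length and no bond order from the calculation. I put myself in the same seat and read the drawing.

The reactant is `[H]/N=[C:2](/[C:8](C)=O)[C:6](N)=[CH2:4]`. C2 is the imine carbon. It carries the acetyl group through C8, and it is joined to C6. C6 bears the amino group and a double bond to the methylene end C4. The product is `C[C:8](=O)[CH2:4][C:6](N)=[C:2]=N`. There the acetyl carbon C8 sits on C4. I commit to the bookkeeping. C8-C4 forms. C2-C8 breaks. C2-C6 rises to a double bond. C6-C4 drops to a single bond. No bond to hydrogen changes. The reacting atoms C2, C6, C4 and C8 form a ring of four atoms at the transition state. It is an acetyl group walking from one end of a three-carbon unit to the other.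

Now the forecast. The forecaster reasoned that the migrating carbon could bridge the two ends through its carbonyl pi orbital, so that the step should be feasible. It reasoned that the small cyclic array would be costly, and that the acetyl group should give up its conjugation with the imine on the way. The forecaster thought that the amino group on C6 would help by pushing density toward C4. From this it expected a high barrier. The forecaster judged that the product side should lie somewhat above the reactant or close to level with it, so it expected a transition state midway along the path. Both partial bonds should then be stretched to similar degrees, and the forecaster guessed that the breaking bond would be a little shorter than the forming one.

I turn to the geometry. I take the forming bond. The optimised saddle point has a C8-C4 distance of 1.81 Å at the transition state, and the bond ends at a C8-C4 distance of 1.53 Å at the product end of the path. The blind forecast of 2.20 Å for C8-C4 at the transition state was 0.39 Å too long.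

Then the breaking bond. It starts from a C2-C8 distance of 1.53 Å at the reactant end of the path, and at the saddle point I find a C2-C8 distance of 1.83 Å at the transition state. On this second distance, the forecast of 2.10 Å for C2-C8 was 0.27 Å too long.

How far have the two bonds come? I need a convention here: the bond orders are of Wiberg's kind, in the IAO basis and the charges are IAO charges, at B3LYP-D3(BJ)/def2-SVP. The saddle point shows a bond order of 0.60 for C8-C4 at the transition state and a bond order of 0.54 for C2-C8. In terms of progress, C8-C4 has covered 63% of the way to its product bond order, and C2-C8 has covered 45% of the way to its product bond order. On average the two forming and breaking bonds stand at 54% of their change in bond order. The calculation also assigns a synchronicity of 0.83 at the transition state. As for where the saddle point lies on the path, the blind forecast that the transition state would be central holds: the transition state is central.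

The two bonds of the carbon backbone are next. They stand at a bond order of 1.10 for C2-C6 at the transition state and a bond order of 1.14 for C6-C4.

Only the energies remain. One convention for them: unless something else is named, an energy here is an electronic energy at ωB97M-V/def2-TZVP on geometries from B3LYP-D3(BJ)/def2-SVP in the gas phase, and a barrier is counted from the minimum at the reactant end of the path. The two ends of the path are separated by a reaction energy of 14.0 kcal/mol in electronic energy between the minima at the two ends of the path at ωB97M-V/def2-TZVP//B3LYP-D3(BJ)/def2-SVP in the gas phase. How high is the climb? I look at the other functionals as a check. One gives a barrier in electronic energy above the minimum at the reactant end of the path at B3LYP-D3(BJ)/def2-SVP in the gas phase that comes to 66.8 kcal/mol. Another gives a barrier in electronic energy above the minimum at the reactant end of the path at M06-2X/def2-TZVP//B3LYP-D3(BJ)/def2-SVP in the gas phase that comes to 64.6 kcal/mol. The value I commit to is a barrier in electronic energy above the minimum at the reactant end of the path at ωB97M-V/def2-TZVP//B3LYP-D3(BJ)/def2-SVP in the gas phase that comes to 65.4 kcal/mol. The blind forecast of 39.0 kcal/mol for the barrier in electronic energy above the minimum at the reactant end of the path at ωB97M-V/def2-TZVP//B3LYP-D3(BJ)/def2-SVP in the gas phase was 26.4 kcal/mol too low.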